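Which groups sit on the reacting atoms of `CCC(=O)[C@@:7]1(CC)[CH2:2][C:9](=O)[O:6]1>>CCC(=O)[C:7](CC)=[O:6].O=[C:9]=[CH2:2]`? C7 bears an ethyl group and a propanoyl group, and its other two bonds go to C2 and O6, so it carries no hydrogen. Its four substituents all differ, and C7 is a stereocentre as drawn. C2 is a methylene carbon with two hydrogens, standing between C7 and C9. C9 is a carbonyl carbon: it holds a doubly bonded oxygen outside the ring, and its single bonds go to C2 and O6.

What kind of step is this?

The step drawn here, read from left to right, is a [2+2] cycloreversion of a beta-lactone to a ketene and a carbonyl compound.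

Which molecule stands on each side? The reactant `CCC(=O)[C@@:7]1(CC)[CH2:2][C:9](=O)[O:6]1` holds a ring of four atoms, C7, C2, C9 and O6 in turn, with O6 as the ring oxygen and C9 as the carbonyl carbon of the ring ester. On the right stand two molecules, the carbonyl compound `CCC(=O)C(=O)CC` and the ketene `C=C=O`.

Which bonds change? C2-C7 breaks and O6-C9 breaks, and the ring opens across both. C2-C9 rises to a double bond, and C7-O6 rises to a double bond. No hydrogen moves, and no bond within the ethyl or propanoyl group changes.

What does each reacting atom bear in the products? O6 is now the oxygen of a new ketone group at C7, and that group stands directly beside the propanoyl carbonyl group. C7 has lost its stereocentre. C9 bears two double bonds, and C2 is a methylene end.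

Gas phase, electronic energies, barriers from the reactant at its lowest located minimum; the geometries come from B3LYP-D3(BJ)/def2-SVP.

52.9 kcal/mol at B3LYP/def2-SVP, 52.6 kcal/mol at B3LYP-D3(BJ)/def2-SVP: this step's barrier moves by -0.3 kcal/mol between the two.

Of its class 161 steps are computed alike: for them that move has a median of -0.6 kcal/mol, and eight of ten lie between -1.1 kcal/mol and 0.0 kcal/mol: this step lies inside that span.

Add the class's median to a barrier at B3LYP/def2-SVP: in eight of ten or more of these steps the sum lay within 0.6 kcal/mol of the barrier at B3LYP-D3(BJ)/def2-SVP; on a next step of the class allow for as much.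

Held against this step: the sum, 52.3 kcal/mol, lies 0.3 kcal/mol from the barrier at B3LYP-D3(BJ)/def2-SVP, 52.6 kcal/mol: inside the allowance.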